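`C[C:1](C)=[S+:6][O-:7].CC(=O)N(C)C[C:4]#[CH:9]`

Bonds to make: C1-C9 and O7-C4, in `C[C:1](C)=[S+:6][O-:7].CC(=O)N(C)C[C:4]#[CH:9]>>CC(=O)N(C)C[C:4]1=[CH:9][C:1](C)(C)[S:6][O:7]1`. As drawn, no bond breaks outright; C1-S6 drops to a single bond, and C9-C4 is triple on the left and double on the right. The step drawn here, read from left to right, is a 1,3-dipolar cycloaddition of a sulfine (a thiocarbonyl oxide) to an alkyne.

Reading the partners off the drawing. In `C[C:1](C)=[S+:6][O-:7]`, C1 carries two methyl groups and a double bond to S6, S6 carries a formal plus, and O7, bonded to S6, carries a formal minus. In `[CH:9]#[C:4]CN(C)C(C)=O`, C9 is the terminal alkyne carbon with its hydrogen, and C4 holds the methylene that leads to the amide nitrogen. That nitrogen has a methyl and an acetyl group, and the amide is drawn alike on both sides. So the new bonds join C1 to the terminal carbon C9, and O7 to the inner carbon C4. Walking round the product `CC(=O)N(C)C[C:4]1=[CH:9][C:1](C)(C)[S:6][O:7]1`: C1, S6, O7, C4, C9 and back to C1, a ring of five atoms, with the formal charges gone from S6 and O7. C1 keeps its two methyl groups, C4 keeps the side chain, and C9 keeps its hydrogen.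

Conventions, so I don't mix them up later: unless something else is named, an energy here is an electronic energy at B3LYP-D3(BJ)/def2-SVP in the gas phase, and a barrier is counted from the complex of the two partners. And by bond order is meant the Wiberg bond order in the IAO basis.

Along the path, the pairs to watch are C1 with C9 and O7 with C4. 24% into the stretch of the path in which the bonds change, the electronic energy at B3LYP-D3(BJ)/def2-SVP in the gas phase stands at 19.2 kcal/mol above the complex of the two partners; C1-C9 is 2.33 Å long (bond order 0.20), O7-C4 is 2.32 Å long (0.15).

In the calculation, the reacting atoms C1, S6, O7, C4 and C9 form a ring of five atoms at the transition state. Where does it lie? The transition state lies at 36% of the stretch of the path in which the bonds change. Judged by how far the bond changes have come, the transition state is early. How high does it stand? The climb to it comes out as a barrier of 21.0 kcal/mol in electronic energy above the complex of the two partners at B3LYP-D3(BJ)/def2-SVP in the gas phase. Beside that stands a barrier of 27.1 kcal/mol in electronic energy above the complex of the two partners at ωB97M-V/def2-TZVP//B3LYP-D3(BJ)/def2-SVP in the gas phase. The path runs in one stage.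

Back to C1-C9 and O7-C4 on the other side of the transition state. 73% into the stretch of the path in which the bonds change, the electronic energy at B3LYP-D3(BJ)/def2-SVP in the gas phase stands at 4.9 kcal/mol below the complex of the two partners; C1-C9 is 1.74 Å long (bond order 0.86), O7-C4 is 1.80 Å long (0.74). The point at 73% of that stretch is not the path's end: its energy stands 48.0 kcal/mol above the minimum at the product end of the path. The path carries a reaction energy in electronic energy between the minima at the two ends of the path at B3LYP-D3(BJ)/def2-SVP in the gas phase that comes to -52.9 kcal/mol. Oxidised sulfur needs a larger basis than def2-SVP. B3LYP-D3(BJ)/def2-SVP puts this step's reaction energy too low: on the same geometries ωB97M-V/def2-TZVP gives -45.2 kcal/mol.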